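`CC(C)C/[CH:7]=[CH:8]/[CH2:6][SiH:3](C)C>>CC(C)C[C@H:7]([CH:8]=[CH2:6])[SiH:3](C)C`

`C[SiH:3](C)[CH2:6]/[CH:8]=[CH:7]/C1OCCO1>>C[SiH:3](C)[C@H:7](C1OCCO1)[CH:8]=[CH2:6]`

The two reactions drawn here belong to one class: read from left to right, each is a 1,3-silyl shift of an allylsilane.

The single change between the two structures lies on C7, which carries an isobutyl group in the isobutyl member and a 1,3-dioxolan-2-yl group in the 1,3-dioxolan-2-yl member. The isobutyl group is joined through its methylene carbon. The 1,3-dioxolan-2-yl group is a five-membered ring of three carbons and two oxygens, joined through the carbon that lies between the two oxygens. The remainder of the reactant is common to both members: a carbon-carbon double bond between C7 and C8, then the methylene carbon C6, then the silicon atom Si3, which bears one hydrogen and two methyl groups. In both reactions the Si3-C7 bond forms and the Si3-C6 bond breaks. C8-C7 drops to a single bond, and C6-C8 rises to a double bond. The varied group therefore sits directly on an atom that gains a bond. In each product, C7 carries Si3, the varied group, one hydrogen and a vinyl group made up of C8 and C6, with C6 as its terminal methylene. C7 is drawn as a stereocentre in both products.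

Electronic energy and the gas phase hold for every barrier here; one set of geometries, from B3LYP-D3(BJ)/def2-SVP, serves both levels; the zero of both barriers is the reactant at its lowest located minimum; a gap is called only where it is larger than 1.0 kcal/mol.

The isobutyl member comes to a barrier of 52.9 kcal/mol at B3LYP/def2-SVP, the 1,3-dioxolan-2-yl member to one of 51.2 kcal/mol: the 1,3-dioxolan-2-yl member has the lower one, by 1.7 kcal/mol.

At B3LYP-D3(BJ)/def2-SVP one finds a barrier of 51.3 kcal/mol for the isobutyl member and of 50.3 kcal/mol for the 1,3-dioxolan-2-yl member, a gap of 1.0 kcal/mol: too close to call.

Between B3LYP/def2-SVP and B3LYP-D3(BJ)/def2-SVP the two barriers move by -1.6 kcal/mol (the isobutyl member) and -0.9 kcal/mol (the 1,3-dioxolan-2-yl member): the gap (the 1,3-dioxolan-2-yl member's barrier less the isobutyl member's) goes from -1.7 kcal/mol to -1.0 kcal/mol and so moves by 0.7 kcal/mol.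

Over 245 counted pairs, made of 186 reactions of this class, by size, the median move is 2.0 kcal/mol for a barrier and 0.4 kcal/mol for a gap, and eight gaps of ten move by 0.8 kcal/mol or less; counted over the 158 pairs whose gap is called at B3LYP/def2-SVP: the same order at B3LYP-D3(BJ)/def2-SVP in 145, the other order in none, too close to call in 13; the count holds this pair too.

With a further pair of the class in view, carry the gap over from B3LYP/def2-SVP to B3LYP-D3(BJ)/def2-SVP unchanged and allow 0.8 kcal/mol, which covers eight cases of ten; against a gap's 0.4 kcal/mol, a barrier's own median move is 2.0 kcal/mol: twice as much or more; these numbers leave aside how near either level comes to the truth.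

The gap of this pair moves by 0.7 kcal/mol, which lies within the 0.8 kcal/mol of eight in ten; the 1,3-dioxolan-2-yl member has the lower barrier at B3LYP/def2-SVP; at B3LYP-D3(BJ)/def2-SVP the two are too close to call.

How often such an estimate holds was counted on some computed cases of the class; for further cases it may hold less often.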